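`C[B:9](C)[O:5][CH:6]=[CH2:8].c1cc(C[CH:7]=[O:3])co1`

What the drawing puts around the reacting atoms: two methyl groups on B9, a vinyl group on O5, and on the aldehyde carbon C7 a hydrogen and a methylene that leads to a furan ring, all in `C[B:9](C)[O:5][CH:6]=[CH2:8].c1cc(C[CH:7]=[O:3])co1>>C[B:9](C)[O:3][C@H:7](Cc1ccoc1)[CH2:8][CH:6]=[O:5]`. The step drawn here, read from left to right, is an aldol addition of a boron enolate to an aldehyde over a ring of six in which boron passes from the enolate's oxygen to the aldehyde's.

Left side, two molecules. The enolate is `[CH2:8]=[CH:6][O:5][B:9](C)C`: B9 carries its two methyl groups and O5, O5 is bonded to C6, and C6 is double-bonded to C8, a terminal methylene carbon. The aldehyde is `[O:3]=[CH:7]Cc1ccoc1`: C7 is double-bonded to O3, and the methylene on C7 joins the five-membered furan ring at a ring carbon that is not bonded to the ring oxygen. The right side is a single molecule, `C[B:9](C)[O:3][C@@H:7]([CH2:8][CH:6]=[O:5])Cc1ccoc1`, with an aldehyde group at one end, made up of C6 and O5, and a dimethylboron group on O3. C8-C7 forms and B9-O3 forms, and O5-B9 breaks. C6-O5 rises to a double bond, while C8-C6 and O3-C7 each drop to a single bond. On the right, C7 carries four different groups, namely hydrogen, O3, C8 and the methylene towards the furan ring, and it is drawn as a stereocentre with one configuration.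

A reaction energy is the difference between the separate, relaxed molecules of the two sides; one set of geometries, optimised at B3LYP-D3(BJ)/def2-SVP, serves both levels; electronic energies in the gas phase are used throughout. For this step the calculation gives a reaction energy of -30.5 kcal/mol at B3LYP-D3(BJ)/def2-SVP and of -24.7 kcal/mol at B3LYP-D3(BJ)/def2-TZVP; that is a shift of +5.8 kcal/mol. Among the 70 steps counted for this class, shifts run from +4.2 kcal/mol to +5.8 kcal/mol in eight cases of ten, with a median of +5.0 kcal/mol; this step is among those counted and lies at the upper end of that span. Given a further step of the class, the reaction energy at B3LYP-D3(BJ)/def2-TZVP is estimated as the one at B3LYP-D3(BJ)/def2-SVP plus 5.0 kcal/mol, give or take 0.8 kcal/mol, that span's farthest reach from its median; what the margin covers is the shift's spread among the counted steps, not the error of either level. On this step: -30.5 kcal/mol plus 5.0 kcal/mol gives -25.5 kcal/mol; the value computed at B3LYP-D3(BJ)/def2-TZVP is -24.7 kcal/mol; the two values lie 0.8 kcal/mol apart, inside the margin; without the median shift the two values lie 5.8 kcal/mol apart.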